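All four paths share their starting structures, the dipole `CC[N+:4](=[CH2:7])[O-:6]` and the alkene `C[C:1](C(F)(F)F)=[CH2:5]`. In the dipole, N4 carries a formal positive charge and bears the ethyl group, the methylene carbon C7 through a double bond, and O6, which carries a formal negative charge. In the alkene, the double bond joins the methylene end C5 to the substituted carbon C1, and C1 bears a methyl group and a trifluoromethyl group. The four paths also share their plan: the dipole's ends C7 and O6 each take one alkene carbon in the same step, the reacting atoms form a ring of five atoms at the transition state, and two new single bonds form. C7-N4 drops to a single bond, and the alkene's double bond drops to a single bond as well.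

The fork lies in the pairing of the ends. In `CC[N+:4](=[CH2:7])[O-:6].C[C:1](C(F)(F)F)=[CH2:5]>>CC[N:4]1[CH2:7][CH2:5][C@@:1](C)(C(F)(F)F)[O:6]1`, C7-C5 and O6-C1 form, with the substituted carbon at oxygen; the new ring runs N4, C7, C5, C1, O6. In `CC[N+:4](=[CH2:7])[O-:6].C[C:1](C(F)(F)F)=[CH2:5]>>CC[N:4]1[CH2:7][C@:1](C)(C(F)(F)F)[CH2:5][O:6]1`, C7-C1 and O6-C5 form, with the substituted carbon at carbon; the new ring runs N4, C7, C1, C5, O6. Each pairing goes by two names, exo and endo, with the methyl group as the reference group, and these names change no bond. The exo and endo paths with the substituted carbon at oxygen end in `CC[N:4]1[CH2:7][CH2:5][C@@:1](C)(C(F)(F)F)[O:6]1` and `CC[N:4]1[CH2:7][CH2:5][C@:1](C)(C(F)(F)F)[O:6]1`, drawn with opposite configurations at C1. These are mirror images, and the hand drawn is arbitrary: each path gives both. Those with the substituted carbon at carbon both end in `CCN1C[C@](C)(C(F)(F)F)CO1` as drawn. Three questions stand open. How far have the new bonds come at each transition state? How high is each barrier? Do the barriers part by pairing, or by the names exo and endo?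

The charges are IAO charges and the bond orders are of Wiberg's kind, in the IAO basis, at B3LYP-D3(BJ)/def2-SVP. The new bonds come up for inspection now: C7-C5 stands at 40% of its change in bond order at the transition state of the exo substituted carbon at oxygen path, and O6-C1 stands at 30% of its change in bond order. The reverse pairing gives the next pair of bonds: C7-C1 stands at 39% of its change in bond order at the transition state of the exo substituted carbon at carbon path, and O6-C5 stands at 41% of its change in bond order. For this pair, O6-C5 and C7-C1 are about equally far along at the transition state of the exo substituted carbon at carbon path. The endo counterparts come next, with the substituted carbon at oxygen: C7-C5 stands at 40% of its change in bond order at the transition state of the endo substituted carbon at oxygen path, and O6-C1 stands at 31% of its change in bond order. With the substituted carbon at carbon, C7-C1 stands at 39% of its change in bond order at the transition state of the endo substituted carbon at carbon path, and O6-C5 stands at 40% of its change in bond order. Here too, at the transition state of the endo substituted carbon at carbon path, O6-C5 and C7-C1 are about equally far along.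

How high are these saddle points? Here the level is ωB97M-V/def2-TZVP//B3LYP-D3(BJ)/def2-SVP in the gas phase, energies are told in electronic energy and a barrier is measured from the separated molecules, save where something else is named. The calculation comes to a barrier of 10.5 kcal/mol in electronic energy above the separated molecules at ωB97M-V/def2-TZVP//B3LYP-D3(BJ)/def2-SVP in the gas phase on the exo substituted carbon at oxygen path. The reverse pairing shows a barrier of 10.6 kcal/mol in electronic energy above the separated molecules at ωB97M-V/def2-TZVP//B3LYP-D3(BJ)/def2-SVP in the gas phase on the exo substituted carbon at carbon path. Next stands a barrier of 11.6 kcal/mol in electronic energy above the separated molecules at ωB97M-V/def2-TZVP//B3LYP-D3(BJ)/def2-SVP in the gas phase on the endo substituted carbon at oxygen path. The remaining path has a barrier of 11.9 kcal/mol in electronic energy above the separated molecules at ωB97M-V/def2-TZVP//B3LYP-D3(BJ)/def2-SVP in the gas phase on the endo substituted carbon at carbon path. The four values span a range of 1.4 kcal/mol between the lowest and the highest value of the barrier in electronic energy above the separated molecules at ωB97M-V/def2-TZVP//B3LYP-D3(BJ)/def2-SVP in the gas phase in the series.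

Now the two exo paths side by side: the barrier in electronic energy above the separated molecules at ωB97M-V/def2-TZVP//B3LYP-D3(BJ)/def2-SVP in the gas phase of the exo substituted carbon at carbon path and that of the exo substituted carbon at oxygen path lie 0.1 kcal/mol apart, which counts as about the same. On this pair, the exo substituted carbon at oxygen path and the exo substituted carbon at carbon path lie too close to name a winner.

What do the names exo and endo do within one pairing? The barrier in electronic energy above the separated molecules at ωB97M-V/def2-TZVP//B3LYP-D3(BJ)/def2-SVP in the gas phase on the exo substituted carbon at oxygen path, 10.5 kcal/mol, is lower than that on the endo substituted carbon at oxygen path, 11.6 kcal/mol. With the reverse pairing, the barrier in electronic energy above the separated molecules at ωB97M-V/def2-TZVP//B3LYP-D3(BJ)/def2-SVP in the gas phase on the exo substituted carbon at carbon path, 10.6 kcal/mol, is lower than that on the endo substituted carbon at carbon path, 11.9 kcal/mol. And across the pairings, among the endo paths? The barrier in electronic energy above the separated molecules at ωB97M-V/def2-TZVP//B3LYP-D3(BJ)/def2-SVP in the gas phase on the endo substituted carbon at oxygen path, 11.6 kcal/mol, and that on the endo substituted carbon at carbon path, 11.9 kcal/mol, are about the same. As for the place on the path, the transition state is early in all four paths.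

Which charges do the alkene carbons carry at these saddle points? The optimised structure with the substituted carbon at oxygen has C1 with a charge of 0.01 e at the transition state of the exo substituted carbon at oxygen path beside C5 with a charge of -0.31 e. The exo structure of the reverse pairing has C1 with a charge of -0.09 e at the transition state of the exo substituted carbon at carbon path beside C5 with a charge of -0.20 e.

What remains is the far side of each path, the finished rings: in rising order of the reaction energy in electronic energy between the separate, relaxed molecules of the two sides at ωB97M-V/def2-TZVP//B3LYP-D3(BJ)/def2-SVP in the gas phase: the endo substituted carbon at oxygen path, -36.9 kcal/mol, and the exo substituted carbon at oxygen path, -36.9 kcal/mol, about the same; the endo substituted carbon at carbon path, -34.4 kcal/mol, and the exo substituted carbon at carbon path, -34.4 kcal/mol, about the same.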